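`C[C-:7]=[N+:6]=[CH:1][C:9](C)(O)[C:8]#N`

Two bonds carry this reaction: C7-C8 forms and C9-C8 breaks. The starting structure is `C[C-:7]=[N+:6]=[CH:1][C:9](C)(O)[C:8]#N`, and the structure at the other end is `C/[C:7]([C:8]#N)=[N:6]/[CH:1]=[C:9](/C)O`.

What do the drawings say about the atoms involved? C8 is the carbon of a cyano group. In the reactant it is attached to C9, a carbon that also bears a methyl group and a hydroxyl group. C9 is joined to C1, C1 to N6, and N6 to C7, which carries a methyl group and the formal negative charge, while N6 carries the formal positive one. In the product the cyano group stands on C7, and neither formal charge is left.

What else changes in the chain? C9-C1 rises to a double bond, and C1-N6 drops to a single bond. The atoms C7, N6, C1, C9 and C8 make up a ring of five atoms at the transition state, and the cyano carbon passes from one end of the chain to the other across it.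

Three questions are open. Where along the path does the transition state lie? How high is it? Do the two bonds at C8 change in one motion, or one after the other?

Two conventions are needed to follow the path. For the energies, unless something else is named, an energy here is an electronic energy at B3LYP-D3(BJ)/def2-SVP in the gas phase, and a barrier is counted from the minimum at the reactant end of the path. For the bonding, charges are IAO charges and bond orders are Wiberg bond orders in the IAO basis.

Where is the top of the path, and how is C8 held there between C7 and C9? In the calculation, at 29% of the stretch of the path in which the bonds change the electronic energy at B3LYP-D3(BJ)/def2-SVP in the gas phase is 24.9 kcal/mol above the minimum at the reactant end of the path, with C7-C8 at 2.00 Å (bond order 0.39), C9-C8 at 1.60 Å (0.84).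

How high is the climb? The path itself has a 24.9 kcal/mol barrier in electronic energy above the minimum at the reactant end of the path at B3LYP-D3(BJ)/def2-SVP in the gas phase. A single-point energy on the same geometries yields a 26.4 kcal/mol barrier in electronic energy above the minimum at the reactant end of the path at ωB97M-V/def2-TZVP//B3LYP-D3(BJ)/def2-SVP in the gas phase.

Which of the two bonds at C8 moves ahead of the other? On the sequence, along the path C9-C8 lags behind C7-C8.

What remains to look at is the product end of the stretch, where the question is what is left between C8 and its old partner C9, and where the energy stands against the starting minimum. The computed path shows that at 97% of the stretch of the path in which the bonds change the electronic energy at B3LYP-D3(BJ)/def2-SVP in the gas phase is 6.4 kcal/mol below the minimum at the reactant end of the path, with C7-C8 at 1.48 Å (bond order 1.01), C9-C8 at 2.27 Å (0.09).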